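In the sulfone `C[C@@H:6]1[CH:4]=[C:1]([Si](C)(C)C)[CH2:7][S:8]1(=O)=O`, a trimethylsilyl group stands on C1 and a methyl group on C6, and these are the only two substituents on the ring carbons besides hydrogen. C4 carries one hydrogen and C7 carries two, while S8 holds two oxygen atoms. The ring has five members, four carbon atoms and S8, and its one carbon-carbon double bond lies between C1 and C4. So the two carbons attached to sulfur differ as drawn: C6 is a stereocentre bearing the methyl group, C7 a plain methylene, and C7 is the neighbour of the silyl-bearing C1.

The step as drawn is `C[Si](C)(C)[C:1]1=[CH:4][C@@H:6](C)[S:8](=O)(=O)[CH2:7]1>>C[Si](C)(C)[C:1](/[CH:4]=[CH:6]/C)=[CH2:7].O=[S:8]=O`. Sulfur leaves the ring as sulfur dioxide, `O=[S:8]=O`, and what remains is the open-chain diene `[CH2:7]=[C:1](/[CH:4]=[CH:6]/C)[Si](C)(C)C`. Read atom by atom, two bonds break, C6-S8 and C7-S8. C6-C4 rises to a double bond, C1-C7 rises to a double bond, and C4-C1 drops to a single bond. No atom gains a new neighbour: the four ring carbons stay linked in the sequence C7, C1, C4, C6. C1 keeps the silyl group, now on an inner carbon of the diene, and C6 keeps the methyl group, now on a terminal carbon of the diene. C6 is no stereocentre in the product, where C1 and the methyl group stand trans across the double bond between C4 and C6.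

How high is the barrier to this loss of sulfur dioxide?

No structure was relaxed in a solvent: each number there rests on single points at the gas-phase geometries and is set against the gas phase; energies are electronic, at B3LYP-D3(BJ)/def2-SVP, the barrier counted from the minimum at the reactant end of the path; 0.5 kcal/mol or less counts as about the same. The calculation gives this extrusion a barrier of 18.8 kcal/mol in the gas phase. The saddle point in question lies on the path from the sulfone to the diene and sulfur dioxide. The conductor-like model raises the barrier by 1.3 kcal/mol in acetonitrile and raises it by 0.8 kcal/mol in toluene. S8 leaves with both of its oxygen atoms. SMD raises the barrier by 1.2 kcal/mol in acetonitrile and raises it by 0.7 kcal/mol in toluene. The ring of the sulfone has no counterpart in the diene, which is an open chain. Which of the two continuum models is used, the conductor-like one or SMD, moves the barrier by no more than 0.5 kcal/mol for either solvent. Charges are IAO charges. The labelled atoms are C1, C4, C6, C7 and S8, the five ring atoms as drawn: C6-S8 and C7-S8 break, C6-C4 and C1-C7 rise to double bonds, and C4-C1 drops to a single bond. The labelled atoms bear 0.64 e less charge, whatever its sign, at the transition state than at the reactant end of the path. Of every 100 steps computed alike whose labelled atoms bear over 0.10 e less charge, signs aside, at the transition state, acetonitrile in the conductor-like model lowers the barrier in 31, leaves it about the same in 36 and raises it in 33: this step is one of the 33 with the higher barrier; in SMD acetonitrile raises this step's barrier. With the geometries unchanged, a better level, ωB97M-V/def2-TZVP, gives this step a gas-phase barrier of 33.2 kcal/mol.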